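Draw the two reactions and look at what hangs on the reacting atoms. One is `Fc1c(F)c(F)c([N:1]=[N+:6]=[N-:7])c(F)c1F.C/[CH:2]=[CH:3]/C=O>>C[C@@H:2]1[N:7]=[N:6][N:1](c2c(F)c(F)c(F)c(F)c2F)[C@H:3]1C=O`; the other is `CC(C)[N:1]=[N+:6]=[N-:7].C/[CH:2]=[CH:3]/C=O>>CC(C)[N:1]1[N:6]=[N:7][C@@H:2](C)[C@@H:3]1C=O`. The partner in both is `C/[CH:2]=[CH:3]/C=O`, with a methyl group on C2 and a carbonyl group on C3. The azide chain runs N1, N6, N7 in both, and the group on N1 is what differs. In one reaction that group is pentafluorophenyl: a six-membered ring bound straight to N1 through carbon, with a fluorine on each of its other five ring carbons. In the other it is isopropyl: one carbon bound to N1, with two methyl groups on it.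

Two bonds form, N1-C3 and N7-C2. C3-C2 drops to a single bond, N1-N6 drops to a single bond as well, and the product carries a ring of five atoms. The group that was changed sits directly on N1, an atom that gains a bond. N7 stands at the other end of the chain, and C2, the atom it bonds to, carries the methyl group in both reactions.

Three questions come out of the drawing. What does trading one group for the other do to the barrier? Does the change show up in N1-C3, the bond on the changed atom, or does it reach N7-C2 at the other end of the chain as well? And where does each reaction finish?

The setting, unless another is named: electronic energy, ωB97M-V/def2-TZVP//B3LYP-D3(BJ)/def2-SVP, the gas phase, with a barrier measured from the separated molecules. On the barrier, going from the isopropyl member to the pentafluorophenyl member lowers the barrier in electronic energy above the separated molecules at ωB97M-V/def2-TZVP//B3LYP-D3(BJ)/def2-SVP in the gas phase by 1.2 kcal/mol, from 19.2 kcal/mol to 18.0 kcal/mol.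

Now the transition states, one member at a time. The changed group is on N1, and N1-C3 is the bond to watch, with N7-C2 read beside it. N7-C2 at the transition state of the pentafluorophenyl member, 2.02 Å, is shorter than N1-C3, 2.15 Å. With isopropyl on N1, N1-C3 at the transition state of the isopropyl member, 2.13 Å, is longer than N7-C2, 2.04 Å.

Bond orders are Wiberg bond orders in the IAO basis, at B3LYP-D3(BJ)/def2-SVP. Laying the two transition states next to each other, the calculation finds that the two members are about the same in the N1-C3 distance, the N7-C2 distance, the mean share of their change in bond order that the two forming bonds have made and the synchronicity, all at the transition state. As for the place on the path, the transition state is early in both members.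

Then the end of the step, with the ring closed: the reaction energy in electronic energy between the separate, relaxed molecules of the two sides at ωB97M-V/def2-TZVP//B3LYP-D3(BJ)/def2-SVP in the gas phase for the isopropyl member, -27.4 kcal/mol, is lower than that for the pentafluorophenyl member, -26.2 kcal/mol. One further reading of the barriers stands beside the first: the barrier in electronic energy above the separated molecules at B3LYP-D3(BJ)/def2-SVP in the gas phase for the isopropyl member, 12.8 kcal/mol, is higher than that for the pentafluorophenyl member, 11.6 kcal/mol.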